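Where between reactants and product does the saddle point of this step lie, and how high does it stand?

The step as drawn is `C[N-:5][N+:7]#[C:9]c1cccc(Cl)c1.C1C[C:3](=[O:1])C1>>C[N:5]1[N:7]=[C:9](c2cccc(Cl)c2)[O:1][C:3]12CCC2`.

The step drawn here, read from left to right, is a 1,3-dipolar cycloaddition of a nitrile imine to a carbonyl group.

Partner A is `C[N-:5][N+:7]#[C:9]c1cccc(Cl)c1`, which bears N5, N7 and C9, and partner B is `[O:1]=[C:3]1CCC1`, which bears O1 and C3.

What must change? Two bonds form, C9-O1 and N5-C3, and no bond breaks. They close a five-membered ring of N5, N7, C9, O1 and C3. O1-C3 drops to a single bond. C9-N7 is drawn triple on the left and double on the right. As for the neighbours, N5 carries a methyl group and the formal minus charge, N7 carries the formal plus charge, and C9 carries the chlorine-bearing benzene ring. C3 belongs to a four-membered ring, and that ring stays intact in the product.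

How long are the new bonds at the saddle point? The optimised structure has a single imaginary frequency of 326i cm-1 and lengths of 2.09 Å for C9-O1 and 2.16 Å for N5-C3 at the transition state. The closed ring has C9-O1 at 1.37 Å at the product end of the path and N5-C3 at 1.47 Å.

How far has each bond come? By bond order is meant the Wiberg bond order in the IAO basis, by charge the IAO charge, at B3LYP-D3(BJ)/def2-SVP. The bond order of C9-O1 at the transition state, 0.24, is smaller than that of N5-C3, 0.31. In terms of progress, C9-O1 stands at 23% of its change in bond order at the transition state, and N5-C3 stands at 31% of its change in bond order. Among the bonds already drawn, the structure has C9-N7 with a bond order of 2.09, O1-C3 with a bond order of 1.59 and N5-N7 with a bond order of 1.35.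

Where does that place the saddle point? The two forming bonds have made 27% of their change in bond order on average, and the transition state is early. Does the path break into separate stages? The calculation says that along the path the bonds change in one stage, with a synchronicity of 0.85 at the transition state.

Which partner gives electrons? On partner A, the calculation has C9 with a charge of -0.06 e at the reactant end of the path and C9 with a charge of 0.17 e at the transition state. On partner B, it has O1 with a charge of -0.40 e at the reactant end of the path and O1 with a charge of -0.45 e at the transition state.

Now the height of the step. Unless something else is named, an energy here is a free energy (harmonic, 1 M) at ωB97M-V/def2-TZVP on geometries from B3LYP-D3(BJ)/def2-SVP in the gas phase and a barrier is counted from the separated molecules. The computed climb is a barrier that comes to 18.3 kcal/mol above the separated molecules, in free energy (harmonic, 1 M) at ωB97M-V/def2-TZVP//B3LYP-D3(BJ)/def2-SVP in the gas phase.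

What does it cost to bend each partner into its shape at the saddle point? The electronic distortion energy of partner B at B3LYP-D3(BJ)/def2-SVP in the gas phase, 7.4 kcal/mol, is smaller than that of partner A, 16.3 kcal/mol. In return stands an electronic interaction energy of -22.9 kcal/mol between the two distorted partners at the transition state at B3LYP-D3(BJ)/def2-SVP in the gas phase.

Where does the step end? It ends in `CN1N=C(c2cccc(Cl)c2)OC12CCC2`, with a -39.4 kcal/mol reaction energy between the separate, relaxed molecules of the two sides, in free energy (harmonic, 1 M) at ωB97M-V/def2-TZVP//B3LYP-D3(BJ)/def2-SVP in the gas phase.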